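Look at the two molecules as they are drawn. In `O/[N:5]=[O+:1]\[CH2-:3]` the methylene carbon C3 carries a formal negative charge and is bonded to O1, which carries a formal positive charge. O1 is drawn with a double bond to N5, and N5 bears a hydroxyl group. The partner is dihydrogen, `[H][H]`, with nothing attached to Ha or Hb but each other.

What has to happen to reach `O[NH:5][O:1][CH3:3]`? You can read it straight from the labels. C3-Ha forms, which turns the methylene end into a methyl group. N5-Hb forms, which puts a hydrogen on the nitrogen next to its hydroxyl group. Hb-Ha breaks. The formal charges on C3 and O1 are gone in the product, and all of this is written as one step.

Now you need an energy, and an energy needs a convention. Here it is: the level is B3LYP-D3(BJ)/def2-SVP in the gas phase and the energies are given in electronic energy, unless something else is named; a barrier is counted from the separated molecules. The saddle point and the minima on both sides were optimised at that level, and every other level is a single point on those structures.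

What is still open? How high is the barrier, and how does the number differ when you name another level?

Take the dispersion term as the starting case: at B3LYP-D3(BJ)/def2-SVP, in electronic energy, the D3(BJ) dispersion term lowers the barrier, counted from the separated molecules, by 2.1 kcal/mol.

What about the next level by name? Here, set against B3LYP-D3(BJ)/def2-SVP, M06-2X/def2-TZVP//B3LYP-D3(BJ)/def2-SVP moves the barrier, counted from the separated molecules, by 0.8 kcal/mol, which counts as about the same, both in electronic energy in the gas phase.

And the remaining one? For that level, set against B3LYP-D3(BJ)/def2-SVP, ωB97M-V/def2-TZVP//B3LYP-D3(BJ)/def2-SVP moves the barrier, counted from the separated molecules, by 0.7 kcal/mol, which counts as about the same, both in electronic energy in the gas phase.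

With the shifts in your notes, you can write down the barriers themselves, level by level: the barrier in electronic energy above the separated molecules in the gas phase, always with the saddle point and the minima on both sides as optimised at B3LYP-D3(BJ)/def2-SVP, comes to 11.7 kcal/mol at B3LYP-D3(BJ)/def2-SVP, 13.8 kcal/mol at B3LYP/def2-SVP, 12.5 kcal/mol at M06-2X/def2-TZVP and 11.0 kcal/mol at ωB97M-V/def2-TZVP.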